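The methyl member: `C/[CH:7]=[CH:8]/[CH2:9][SiH:5](C)C>>C[C@@H:7]([CH:8]=[CH2:9])[SiH:5](C)C`. The tert-butyl member: `CC(C)(C)/[CH:7]=[CH:8]/[CH2:9][SiH:5](C)C>>CC(C)(C)[C@H:7]([SiH:5](C)C)[CH:8]=[CH2:9]`. Taken from left to right as drawn, the one reaction is a 1,3-silyl shift of an allylsilane and so is the other.

The single change between the two reactions is the group on C7: a methyl group in the methyl member, a tert-butyl group in the tert-butyl member. On the left-hand side of each reaction stands an allylsilane. Its dimethylsilyl group, whose silicon Si5 also carries one hydrogen, is bonded to the methylene carbon C9; C9 is joined to C8, and C8 is joined by a double bond to C7. On the right-hand side stands an isomer of that molecule, in which Si5 is bonded to C7 and C9 is the methylene end of a vinyl group on C7. For both members alike, the Si5-C7 bond forms and the Si5-C9 bond breaks, C8-C7 drops to a single bond, and C9-C8 rises to a double bond. On the left-hand side the varied group stands directly on C7, an alkene carbon whose bonds change, next to C8 and two carbon-carbon bonds from C9. On the right-hand side C7, a stereocentre, carries that group, Si5, C8 and one hydrogen.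

Right-hand side less left-hand side, taken between the reactant and the product, each at its lowest located minimum: that is either member's reaction energy; lower means further towards the negative; at 1.0 kcal/mol or less apart, two reaction energies are too close to call; the level B3LYP-D3(BJ)/def2-SVP and the gas phase are common to the four reaction energies; the same structures, optimised at B3LYP-D3(BJ)/def2-SVP, are used for both kinds of energy, and the harmonic frequencies come from that level; the conditions behind a free energy are an ideal gas at 1 atm for each molecule, and 298.15 K. Taken in electronic energy, the reaction energy is 3.6 kcal/mol in the methyl member's case and 4.2 kcal/mol in the tert-butyl member's, 0.6 kcal/mol from each other: no lower member is named. For the reaction energy in free energy the calculation returns 4.2 kcal/mol for the methyl member and 5.8 kcal/mol for the tert-butyl member; the difference comes to 1.6 kcal/mol, and the lower value belongs to the methyl member. The tert-butyl member's reaction energy less the methyl member's equals the energy of an exchange on paper, in which the tert-butyl member's reaction runs forwards and the methyl member's backwards. Between electronic energy and free energy the shifts in reaction energy are +0.6 kcal/mol for the methyl member, +1.6 kcal/mol for the tert-butyl member; the difference was +0.6 kcal/mol and becomes +1.6 kcal/mol: a change of 1.0 kcal/mol. In this class, where 241 pairs of 183 reactions are counted, this change of the kind of energy shifts a reaction energy by 0.4 kcal/mol and the difference within a pair by 0.4 kcal/mol, median sizes; in eight pairs out of ten the difference changes by at most 0.9 kcal/mol; for the 133 pairs that can be ranked in electronic energy, the ranking in free energy is the same in 111, reversed in none and too close to call in 22; this pair was itself counted. If the pair is a new one of this class, take the difference in free energy to be its value in electronic energy: within 0.9 kcal/mol of that value eight times out of ten; the ranking is kept in 111 of 133 ranked pairs; for a single reaction energy the median shift, 0.4 kcal/mol, is not above the 0.4 kcal/mol by which a difference changes; agreement between the two settings is counted; the accuracy of the harmonic treatment is a separate matter. This pair: a change of 1.0 kcal/mol in the difference, outside the 0.9 kcal/mol that covers eight pairs in ten; no ranking can be given in electronic energy; in free energy the methyl member is the lower.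

How often such an estimate holds was counted on some computed cases of the class; for further cases it may hold less often.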